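Both reactions start from the same diazo compound, `COC(=O)[C:6](C)=[N+:8]=[N-:3]`, in which C6 carries a methyl group and a methyl ester group and is bonded to the diazo nitrogen N8, which in turn is bonded to N3. Its partner in the acetoxymethyl member is the terminal alkyne `C#CCCOC(C)=O`, and its partner in the methoxycarbonyloxy member is the terminal alkyne `C#CCOC(=O)OC`. The acetoxymethyl member is drawn as `COC(=O)[C:6](C)=[N+:8]=[N-:3].CC(=O)OCC[C:9]#[CH:5]>>COC(=O)[C@:6]1(C)[N:8]=[N:3][CH:5]=[C:9]1CCOC(C)=O`, and the methoxycarbonyloxy member as `COC(=O)[C:6](C)=[N+:8]=[N-:3].COC(=O)OC[C:9]#[CH:5]>>COC(=O)OC[C:9]1=[CH:5][N:3]=[N:8][C@@:6]1(C)C(=O)OC`. In each reaction C6-C9 and N3-C5 form, and a ring of five atoms closes.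

The one change lies in the chain on C9, an atom at which a new bond forms. C5 carries a hydrogen in both alkynes. In the acetoxymethyl member C9 bears two methylene units and then the acetate oxygen. In the methoxycarbonyloxy member C9 bears one methylene unit and then the carbonate oxygen. The changed group therefore stands next to a reacting atom and reaches further along the chain, away from the new ring.

The forecaster reasoned that the whole comparison would rest on this chain. It reasoned that an oxygen nearer to C9 would pull electron density out of the triple bond. It reasoned that this pull would lower the empty orbital of the alkyne and make C9 more willing to accept the bond from C6. The forecaster thought that the oxygen on the longer chain would do much less of this. The forecaster judged that a carbonate would withdraw somewhat more strongly than a simple ester. The forecaster expected the methoxycarbonyloxy member to have the lower barrier, and it guessed a size for the gap.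

What follows is electronic energy at ωB97M-V/def2-TZVP on geometries from B3LYP-D3(BJ)/def2-SVP in the gas phase, with each barrier counted from the separated molecules, wherever nothing else is named. On the order of the two members, the blind forecast that the methoxycarbonyloxy member would have the lower barrier holds: the barrier in electronic energy above the separated molecules at ωB97M-V/def2-TZVP//B3LYP-D3(BJ)/def2-SVP in the gas phase for the acetoxymethyl member, 17.5 kcal/mol, is higher than that for the methoxycarbonyloxy member, 14.6 kcal/mol. The blind forecast of 1.5 kcal/mol for the gap by which the methoxycarbonyloxy member would lie below the other, both barriers taken in electronic energy above the separated molecules at ωB97M-V/def2-TZVP//B3LYP-D3(BJ)/def2-SVP in the gas phase, came out 1.4 kcal/mol too small, which counts as a hit. In the calculation, the barrier in electronic energy above the separated molecules at ωB97M-V/def2-TZVP//B3LYP-D3(BJ)/def2-SVP in the gas phase of the methoxycarbonyloxy member lies 2.9 kcal/mol below that of the acetoxymethyl member.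

Each transition state holds the reacting atoms in a ring of five atoms, with the carbonyl group on C6 s-trans. The bond orders are of Wiberg's kind, in the IAO basis, at B3LYP-D3(BJ)/def2-SVP. The bond to ask about beside the change is C6-C9, formed at the carbon that bears the chain. The other is N3-C5, formed at the terminal carbon. N3-C5 and C6-C9 are about equally far along at the transition state of the acetoxymethyl member, and at the transition state of the methoxycarbonyloxy member, N3-C5 and C6-C9 are about equally far along. Set side by side, the two members are about the same in the C6-C9 distance, the N3-C5 distance, the mean share of their change in bond order that the two forming bonds have made and the synchronicity, all at the transition state. Along the path, the transition state is early in both members.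

The next question is where the step ends. The reaction energy in electronic energy between the separate, relaxed molecules of the two sides at ωB97M-V/def2-TZVP//B3LYP-D3(BJ)/def2-SVP in the gas phase for the acetoxymethyl member, -51.5 kcal/mol, is higher than that for the methoxycarbonyloxy member, -53.6 kcal/mol. One comparison of the two barriers remains. The barrier in electronic energy above the separated molecules at B3LYP-D3(BJ)/def2-SVP in the gas phase for the methoxycarbonyloxy member, 9.3 kcal/mol, is lower than that for the acetoxymethyl member, 12.0 kcal/mol.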